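The forecaster could see the drawn structures, the list of bonds that change, and the method to be applied. It could see no energy, no distance and no geometry from the calculation. The starting material is `C=[C:4](/[C:7](C)=[CH:3]\C)[CH:9](O)[OH:2]`, a diene that carries a carbon with two hydroxyl groups, C9, on the diene carbon C4. With labels on the reacting atoms it reads `C=[C:4](/[C:7](C)=[CH:3]\C)[CH:9](O)[OH:2]`. The products are formic acid, `[O:2]=[CH:9]O`, and an allene, `C=[C:4]=[C:7](C)[CH2:3]C`. Reading the two sides against each other, H2 leaves the hydroxyl oxygen O2 and ends on the alkene carbon C3. In bond terms, O2-H2 breaks, C3-H2 forms and C9-C4 breaks. C9-O2 rises to a double bond, C4-C7 rises to a double bond, and C7-C3 drops to a single bond. The reacting atoms H2, O2, C9, C4, C7 and C3 close a ring of six atoms at the transition state.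

From these structures the forecaster reasoned that this would be a retro-ene type fragmentation. It reasoned that a cyclic hydrogen transfer coupled to a breaking carbon-carbon bond should be costly, and that making an allene should add to the cost. The forecaster thought that a hydroxyl hydrogen should be handed over more readily than a hydrogen on carbon. It reasoned that the second hydroxyl group on C9 would support the growing carbonyl, and that the barrier should therefore come down somewhat from that of a plain alcohol. For the geometry, the forecaster pictured H2 roughly midway between its two partners but still closer to oxygen. It expected the hydrogen transfer to run somewhat ahead of the carbon-carbon cleavage. Weighing these against each other, the forecaster concluded that the transition state should sit about in the middle of the path.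

Now to the optimised saddle point, beginning with the hydrogen in flight. The calculation finds a single imaginary frequency of 1092i cm-1, and the path has a single stage. On the carbon side, the saddle point has C3-H2 measuring 1.27 Å at the transition state, to be set against C3-H2 measuring 1.10 Å at the product end of the path. The blind forecast of 1.40 Å for C3-H2 at the transition state came out 0.13 Å too long, which counts as a hit. On the oxygen side, the bond starts with O2-H2 measuring 0.97 Å at the reactant end of the path, and the saddle point shows O2-H2 measuring 1.37 Å at the transition state. For this distance, the forecast of 1.22 Å for O2-H2 came out 0.15 Å too short, which counts as a hit. The guess that H2 would still be closer to oxygen did not hold, however: at the saddle point it is closer to carbon. For the carbon-carbon bond, the optimised structures have C9-C4 measuring 1.53 Å at the reactant end of the path and C9-C4 measuring 1.94 Å at the transition state.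

How far has each bond come in terms of bonding? A word on terms: by bond order is meant the Wiberg bond order in the IAO basis, by charge the IAO charge, at B3LYP-D3(BJ)/def2-SVP. By that count, C3-H2 stands at 56% of its change in bond order at the transition state, and O2-H2 stands at 63% of its change in bond order. For the bond between the two fragments, C9-C4 stands at 47% of its change in bond order. Over the set, on average the three forming and breaking bonds stand at 55% of their change in bond order. As to where the saddle point lies along the path, the blind forecast that the transition state would be central holds: the transition state is central.

What remains is the price of the climb. On conventions, what follows is electronic energy at ωB97M-V/def2-TZVP on geometries from B3LYP-D3(BJ)/def2-SVP in the gas phase wherever nothing else is named, with each barrier counted from the minimum at the reactant end of the path. The two ends of the path are separated by a reaction energy in electronic energy between the minima at the two ends of the path at ωB97M-V/def2-TZVP//B3LYP-D3(BJ)/def2-SVP in the gas phase that comes to 4.8 kcal/mol. Another functional on the same geometries yields a 47.6 kcal/mol barrier in electronic energy above the minimum at the reactant end of the path at M06-2X/def2-TZVP//B3LYP-D3(BJ)/def2-SVP in the gas phase. At the reference level the step has a 46.9 kcal/mol barrier in electronic energy above the minimum at the reactant end of the path at ωB97M-V/def2-TZVP//B3LYP-D3(BJ)/def2-SVP in the gas phase. The blind forecast of 33.0 kcal/mol for the barrier in electronic energy above the minimum at the reactant end of the path at ωB97M-V/def2-TZVP//B3LYP-D3(BJ)/def2-SVP in the gas phase came out 13.9 kcal/mol too low.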